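The reactant `COc1ccc(/[CH:9]=[CH:4]\[CH2:5][N:3]=[N+:7]=[N-:2])cc1` is an open-chain molecule in which a benzene ring, with a methoxy group para to the chain, is bonded directly to C9. C9 is one end of the C9-C4 double bond, drawn with Z geometry, and the neighbouring methylene carbon C5 carries the azide group through N3. In that azide group N7 is the central nitrogen and N2 the terminal one, with a formal negative charge. The product `COc1ccc([C@@H:9]([CH:4]=[CH2:5])[N:2]=[N+:7]=[N-:3])cc1` is an isomer of the reactant, with one molecule on each side of the arrow. The step drawn here, read from left to right, is a [3,3]-sigmatropic shift of an allylic azide (Winstein rearrangement).

One sigma bond is new on the product side: N2-C9 forms between the terminal azide nitrogen of the reactant and the ring-bearing carbon. One sigma bond is gone: N3-C5 breaks, and C5 carries no nitrogen in the product. C4-C9 drops to a single bond, and C5-C4 rises to a double bond, with C5 now the methylene end of a vinyl group. The two outer azide nitrogens exchange roles: N2 is bound to carbon in the product, and N3 is the terminal atom, with the formal negative charge. C9 is a stereocentre in the product, drawn with a defined configuration, and the reactant has no stereocentre.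

For both reaction energies the reactant side's energy is taken off the product side's: a difference between the reactant and the product, each at its lowest located minimum; throughout this class one molecule becomes another; the level is B3LYP-D3(BJ)/def2-SVP in the gas phase, for geometries and harmonic frequencies too. This step's reaction energy is 2.9 kcal/mol in electronic energy and 2.0 kcal/mol with zero-point energy: a correction of -0.9 kcal/mol. Zero-point energy is what vibrations hold even at absolute zero; no molecule is gained or lost here, so the correction reflects stiffer or softer vibrations, not more or fewer of them. Whatever the class, over 14,077 computed steps in which one molecule becomes another, the largest with 26 non-hydrogen atoms, the median correction is 0.0 kcal/mol, four in five from -0.9 kcal/mol to +1.8 kcal/mol; for any such step of a class not counted here the electronic reaction energy stands as the estimate; margin 1.8 kcal/mol. In this class by itself 108 steps are counted: a median correction of -0.5 kcal/mol, with four in five from -0.9 kcal/mol to -0.3 kcal/mol; this step's own correction lies at the lower end of that range. The class's rule gives a further step's reaction energy with zero-point energy as its electronic reaction energy less 0.5 kcal/mol, give or take 0.4 kcal/mol, as far as that range reaches from the median; what the margin covers is the correction's spread, not the error of a reaction energy. Worked on this step, the rule by the count of molecules keeps 2.9 kcal/mol; computed: 2.0 kcal/mol; 0.9 kcal/mol apart, inside the count's margin of 1.8 kcal/mol. The class's rule on this step: 2.9 kcal/mol less 0.5 kcal/mol gives 2.4 kcal/mol, 0.4 kcal/mol from the computed 2.0 kcal/mol, inside the class's margin of 0.4 kcal/mol; here the class's rule comes nearer.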